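Start at the reactant end of the path, with both partners still as drawn and every bond in its place: `c1ccc([N-:3][N+:2]#[CH:4])cc1.c1ccc([N:7]=[C:1]=[S:9])cc1>>c1ccc(-[n:3]2[n:2][cH:4][s:9]/[c:1]2=[N:7]/c2ccccc2)cc1`.

The step drawn here, read from left to right, is a 1,3-dipolar cycloaddition of a nitrile imine to an isothiocyanate.

Reading the left side, I see a phenyl ring on N3, then N2, then C4, the carbon that carries the one hydrogen. As drawn, N3 bears the formal negative charge and N2 the formal positive one, and N2 is triple-bonded to C4. In the second partner, C1 sits between N7 and S9, double-bonded to each, and N7 carries the other phenyl ring.

The right side holds a five-membered ring. Going round it, the atoms run N3, N2, C4, S9, C1, with the phenyl ring still on N3 and N7 outside the ring on C1. Two bonds form to make that ring: C4-S9 and N3-C1. So C4 of the first partner ends up on sulfur, and N3 ends up on the central carbon of the second partner. Two matters stay open from the drawing alone: where the transition state lies, and how the two new bonds are timed.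

Before any numbers, the conventions. Barriers are counted from the complex of the two partners; unless something else is named they are given in electronic energy, in the gas phase, at B3LYP-D3(BJ)/def2-SVP. The bond orders are of Wiberg's kind, in the IAO basis.

The pairs to watch are C4 with S9 and N3 with C1: the point at 2% of the stretch of the path in which the bonds change has an electronic energy at B3LYP-D3(BJ)/def2-SVP in the gas phase of 7.8 kcal/mol above the complex of the two partners, with 2.73 Å for C4-S9 (bond order 0.08), 2.75 Å for N3-C1 (0.04).

Where does the transition state lie on this stretch? The transition state is reached at 32% of the stretch of the path in which the bonds change. How high is it? The calculation finds a barrier in electronic energy above the complex of the two partners at B3LYP-D3(BJ)/def2-SVP in the gas phase that comes to 14.2 kcal/mol. Right beside it stands a barrier in electronic energy above the complex of the two partners at ωB97M-V/def2-TZVP//B3LYP-D3(BJ)/def2-SVP in the gas phase that comes to 16.2 kcal/mol.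

How far has the change gone by then? Judged by how far the bond changes have come at the transition state, 26% on average (under 40% early, over 60% late), the transition state is early; the per cent of the stretch says where it lies on the way, which is another measure. Which of the two new bonds has come further at that point? At the transition state, C4-S9 is further along than N3-C1.

Do C4-S9 and N3-C1 form in step, or does one wait for the other? Along the path N3-C1 lags behind C4-S9. Where along the stretch does each bond stand at its midpoint? C4-S9 is half changed at 41% of the stretch of the path in which the bonds change, and N3-C1 is half changed at 68% of that stretch. The path has a single stage.

Back to C4, S9, N3 and C1 at the close of the stretch: the point at 100% of the stretch of the path in which the bonds change has an electronic energy at B3LYP-D3(BJ)/def2-SVP in the gas phase of 29.0 kcal/mol below the complex of the two partners, with 1.76 Å for C4-S9 (bond order 1.09), 1.52 Å for N3-C1 (1.01).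

The path goes on beyond the point at 100% of that stretch: the energy there is still 11.6 kcal/mol above the minimum at the product end of the path. In the calculation, the step has a -40.6 kcal/mol reaction energy in electronic energy between the minima at the two ends of the path at B3LYP-D3(BJ)/def2-SVP in the gas phase.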